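`C[N+:1]([C-:3](c1ccccc1F)[CH:8]=[CH2:2])=[CH2:5]>>C[N:1]1[C:3](c2ccccc2F)=[CH:8][CH2:2][CH2:5]1`

`C[N+:1]([C-:3](C1CCC1)[CH:8]=[CH2:2])=[CH2:5]>>C[N:1]1[C:3](C2CCC2)=[CH:8][CH2:2][CH2:5]1`

As drawn, from left to right, either reaction is a 1,5-electrocyclisation of a C-vinyl azomethine ylide.

Same in both reactions: the skeleton. N1 carries a methyl group and the formal plus charge, and it is double-bonded to the methylene end C5. C3, the formally negative carbon, is joined to N1 and bears a vinyl group made of C8 and its terminal methylene C2. One new bond forms, C5-C2, joining the two methylene ends. N1-C5 drops to a single bond. C8-C2 drops to a single bond. C3-C8 rises to a double bond.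

The one group that changes stands on C3: a 2-fluorophenyl group in the 2-fluorophenyl member, a cyclobutyl group in the cyclobutyl member. C3 is no end of the new bond; its neighbours N1 and C8 are each bonded to one end of it, and C3 itself is an end of C3-C8. In the 2-fluorophenyl member, fluorine sits on the ring carbon next to the point of attachment. The cyclobutyl group is a saturated four-membered carbon ring.

Both products are neutral, each with a five-membered ring of one nitrogen and four carbons. Going round, that ring reads N1, C3, C8, C2, C5, and the changed group stays on C3.

No structure is optimised anew in the solvent model: the geometries are the gas-phase ones; every barrier below is an electronic energy at B3LYP-D3(BJ)/def2-SVP; for either member a barrier is the height above the reactant at its lowest located minimum; no lower barrier is named where the two lie within 1.0 kcal/mol.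

In the gas phase the barrier is 12.0 kcal/mol for the 2-fluorophenyl member and 9.6 kcal/mol for the cyclobutyl member, a gap of 2.4 kcal/mol with the cyclobutyl member as the lower.

The 2-fluorophenyl member comes to a barrier of 11.8 kcal/mol in a conductor-like polarizable continuum model of acetonitrile, the cyclobutyl member to one of 9.5 kcal/mol: the cyclobutyl member has the lower barrier, by 2.3 kcal/mol.

Going from the gas phase to the conductor-like model of acetonitrile, the barrier of the 2-fluorophenyl member moves by -0.2 kcal/mol, that of the cyclobutyl member by -0.1 kcal/mol: the gap (the cyclobutyl member's barrier less the 2-fluorophenyl member's) goes from -2.4 kcal/mol to -2.3 kcal/mol and so moves by 0.1 kcal/mol.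

Among 123 counted pairs that 79 reactions of the class form, by size, the median move is 0.3 kcal/mol for a barrier and 0.2 kcal/mol for a gap, and eight gaps of ten move by 1.0 kcal/mol or less; where the gap is called in the gas phase, in 61 pairs, the order holds in the conductor-like model of acetonitrile in 44, turns in none and is too close to call in 17; the count takes in this pair too.

When a further pair of the class is taken up, the gap in the gas phase stands for the gap in the conductor-like model of acetonitrile, give or take 1.0 kcal/mol in eight cases of ten; against a gap's 0.2 kcal/mol, a barrier's own median move is 0.3 kcal/mol: more, but not twice as much; how true the continuum model is lies outside these numbers.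

For this pair the gap's move is 0.1 kcal/mol: within the 1.0 kcal/mol that covers eight cases of ten; and the order stands: the lower barrier is the cyclobutyl member's in the gas phase and in the conductor-like model of acetonitrile.

How often such an estimate holds was counted on some computed cases of the class; for further cases it may hold less often.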